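Which bonds have to be made and which have to be broken on the way from left to right in `COC(=O)N[C:2](COC/[CH:4]=[CH:5]/[CH:8]=[CH2:6])=[CH2:1]>>COC(=O)N[C@:2]12COC[C@H:4]1[CH:5]=[CH:8][CH2:6][CH2:1]2`? As drawn, from left to right, this step is an intramolecular Diels-Alder reaction. Two bonds form: C6-C1 and C4-C2. And what breaks? No bond breaks outright; the other four changes are changes of order. C5-C4 drops to a single bond, C6-C8 drops to a single bond, C1-C2 drops to a single bond, and C8-C5 rises to a double bond.

Now look at the reactant to see where these atoms stand. It is one open chain, and both reacting units lie within it. The diene runs over C4, C5, C8 and C6: one double bond joins C4 and C5, another joins C8 and C6, and C6 is a methylene end. C4 bears one hydrogen and the link that leads away from the diene. What is in that link? A methylene group, an ether oxygen and a second methylene group, which is attached to C2. C2 carries the other double bond, the one to C1, and C1 is a methylene end as well. What else does C2 bear? The nitrogen of a methyl carbamate group, and that nitrogen keeps its one hydrogen.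

What is new in the product? A six-membered carbon ring now runs through C1, C2, C4, C5, C8 and C6, with its one double bond between C5 and C8. The new bond C4-C2 also closes a five-membered ring that contains the ether oxygen, and the two rings share that bond. C2 now bears the nitrogen and three carbons.

The geometries come from B3LYP-D3(BJ)/def2-SVP; the barriers, electronic energies in the gas phase, count from the reactant at its lowest located minimum. +5.5 kcal/mol: by so much this step's barrier moves from B3LYP-D3(BJ)/def2-SVP, 20.3 kcal/mol, to ωB97M-V/def2-TZVP, 25.8 kcal/mol. For that change the class's median is +5.0 kcal/mol over 329 steps computed alike; eight of ten lie between +4.1 kcal/mol and +6.1 kcal/mol; this step lies inside that span. A next step of this class computed alike: its barrier at B3LYP-D3(BJ)/def2-SVP plus the class's median, give or take 1.1 kcal/mol, is what to expect at ωB97M-V/def2-TZVP: it held in eight of ten or more of these steps. For this step too the sum came within the allowance: 25.3 kcal/mol, 0.5 kcal/mol from its barrier at ωB97M-V/def2-TZVP.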